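`FC(F)[S@@:9]([CH2:3][CH:7]=[CH2:1])=[O:8]`

Five atoms make up the ring in which the bonds change: S9, O8, C1, C7 and C3. Take nothing about them on trust and read the drawing itself: `FC(F)[S@@:9]([CH2:3][CH:7]=[CH2:1])=[O:8]>>FC(F)[S:9][O:8][CH2:1][CH:7]=[CH2:3]`. The step drawn here, read from left to right, is a [2,3]-sigmatropic rearrangement of an allylic sulfoxide or selenoxide (the Mislow-Evans type). On the left, S9 carries the difluoromethyl group, a double bond to O8 and the chain that starts at C3. That chain runs from C3 through C7 to C1, with the double bond between C7 and C1. On the right, S9 keeps the difluoromethyl group and is bonded to O8, O8 is bonded to C1, and the double bond lies between C7 and C3. So the drawing asks for one new bond, C1-O8, and one lost bond, C3-S9. C1-C7 drops to a single bond, C7-C3 rises to a double bond and S9-O8 drops to a single bond. The drawing says nothing on the order of these changes, on the height of the climb or on where along it the saddle point lies.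

Before any number is admitted, its terms need fixing. Unless the sentence names something else, read every energy as electronic energy at B3LYP-D3(BJ)/def2-SVP in the gas phase and every barrier as measured from the minimum at the reactant end of the path. Bond orders are Wiberg bond orders in the IAO basis.

Start with the two bonds that matter. How far apart do C1 and O8 stand near the start of the stretch, and what does C3-S9 measure there? 3% of the way along the stretch of the path in which the bonds change, the electronic energy at B3LYP-D3(BJ)/def2-SVP in the gas phase lies 3.7 kcal/mol above the minimum at the reactant end of the path; C1-O8 measures 2.63 Å (bond order 0.06), C3-S9 measures 1.98 Å (0.73).

Now the top of the climb. Where does the transition state lie? 51% of the stretch of the path in which the bonds change lies before the transition state. By the bond orders, is that position early, central or late? Early or late is judged here by the bond orders: on average the two forming and breaking bonds have come 45% of their way at the transition state (early under 40%, late over 60%), which makes it central; the place on the way, in per cent of the stretch, is a second measure. How high does the saddle point stand? The calculation gives a 12.4 kcal/mol barrier in electronic energy above the minimum at the reactant end of the path at B3LYP-D3(BJ)/def2-SVP in the gas phase. The second figure to hold beside it is a 24.0 kcal/mol barrier in electronic energy above the minimum at the reactant end of the path at ωB97M-V/def2-TZVP//B3LYP-D3(BJ)/def2-SVP in the gas phase.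

Are C1-O8 and C3-S9 changing together, or one after the other? Along the path C1-O8 lags behind C3-S9. Does the same order show at the transition state itself? At the transition state, C3-S9 is further along than C1-O8. Where does each bond reach the midpoint of its change? C3-S9 reaches half of its change at 46% of the stretch of the path in which the bonds change, and C1-O8 reaches half of its change at 63% of that stretch. Along the path the bonds change in one stage.

What do C1-O8 and C3-S9 measure near the close of the stretch? 96% of the way along the stretch of the path in which the bonds change, the electronic energy at B3LYP-D3(BJ)/def2-SVP in the gas phase lies 1.3 kcal/mol below the minimum at the reactant end of the path; C1-O8 measures 1.50 Å (bond order 0.86), C3-S9 measures 2.80 Å (0.05). Careful: at 96% of that stretch the path is not yet at its end: the energy there lies 10.0 kcal/mol above the minimum at the product end of the path. The step has a reaction energy that comes to -11.3 kcal/mol in electronic energy between the minima at the two ends of the path at B3LYP-D3(BJ)/def2-SVP in the gas phase. Oxidised sulfur needs a larger basis than def2-SVP. With the geometries unchanged, a better level, ωB97M-V/def2-TZVP, gives this step a reaction energy of -1.6 kcal/mol. In solution an allylic sulfoxide is as a rule more stable than its sulfenate, so that rearrangement usually runs slightly uphill.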